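Take the reaction `COC(=O)c1ccccc1[C:6]1=[CH:5][C:3](=[O:7])[C:9](=[O:4])[O:1]1>>COC(=O)c1ccccc1[C:6]([CH:5]=[C:3]=[O:7])=[O:1].[C-:9]#[O+:4]` and name the bonds that have to be made and broken: O1-C9 and C9-C3 break, and the drawing has no bond that forms between atoms unbonded in the reactant. The step drawn here, read from left to right, is a loss of carbon monoxide from a furan-2,3-dione to an alpha-oxoketene. What are you looking at on the left? You see a five-membered ring of O1, C6, C5, C3 and C9. C3 carries the carbonyl oxygen O7 and C9 carries the carbonyl oxygen O4, and these two carbonyl carbons are bonded to each other, with C9 bonded to the ring oxygen O1 as well. C6 and C5 share the carbon-carbon double bond of the ring, and C5 bears one hydrogen. What is attached to C6? A benzene ring, whose neighbouring ring carbon bears a methyl ester group. Now read the right-hand side, where you have two molecules. Which atoms make up the small one? C9 and O4, as carbon monoxide, drawn with a triple bond, a negative formal charge on C9 and a positive one on O4. In the other molecule the five-membered ring is gone. O1-C6 rises to a double bond, which makes O1 a ketone oxygen on C6. C5-C6 drops to a single bond. C3-C5 rises to a double bond, and C3 now carries two double bonds, one to C5 and one to O7. A solvent model enters by single points alone, on the geometries optimised in the gas phase; one level serves throughout, B3LYP-D3(BJ)/def2-SVP, and the energies are electronic; the zero of every barrier is the reactant at its lowest located minimum. In a conductor-like polarizable continuum model of acetonitrile this step's barrier is 30.8 kcal/mol; in the SMD (solvation model based on density) continuum model of acetonitrile it is 32.2 kcal/mol: a change of +1.4 kcal/mol. Taking the 368 counted steps of the class together, the shifts centre on a median of +1.2 kcal/mol, with eight of ten inside +0.9 kcal/mol to +1.5 kcal/mol; this step is one of the counted; it lies within that span. If a further step of this class is in question, the barrier in the conductor-like model of acetonitrile plus 1.2 kcal/mol serves as the estimate of the one in the SMD model of acetonitrile, the margin being 0.3 kcal/mol, the farthest that the span runs from its median; the margin takes up the spread of the shift: how near a continuum model comes to a real solvent is another matter. With this step's own numbers the rule reads 30.8 kcal/mol plus 1.2 kcal/mol, or 32.0 kcal/mol, beside 32.2 kcal/mol computed in the SMD model of acetonitrile, a distance of 0.2 kcal/mol, inside the margin; the barrier in the conductor-like model of acetonitrile, left as it is, lies 1.4 kcal/mol from the value computed in the SMD model of acetonitrile.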